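The groups on the reacting carbons can be read straight off the drawing: `N#CC[C:3]1=[CH:6][CH:4]=[CH:7][C@H:9]1[SiH3:8]>>N#CC[C@:3]1([SiH3:8])[CH:6]=[CH:4][CH:7]=[CH:9]1`. On the left the ring has five carbons and two double bonds. C9 is its one saturated carbon, and it carries the silyl group, Si8, and one hydrogen. Its ring neighbour C3 carries no hydrogen. It bears a cyanomethyl group instead, so one methylene carbon lies between C3 and the cyano group, and C3 is doubly bonded to C6. The other three ring atoms carry one hydrogen each and nothing else: C6 is bonded to C3, C7 is bonded to C9, and C4 links C6 with C7. The reactant is neutral, and no atom in it has a formal charge. The step drawn here, read from left to right, is a [1,5]-sigmatropic shift of a silyl group around a cyclopentadiene ring.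

Follow the silyl group. Si8 starts on C9 and ends on C3, the ring neighbour that holds the cyanomethyl group. The Si8-C3 bond forms and the Si8-C9 bond breaks, and these are the only two bonds made or lost outright. The ring keeps all five of its carbons, but its double bonds move. C3-C6 drops to a single bond, and C4-C7 drops to a single bond. C9-C7 rises to a double bond, and C6-C4 rises to a double bond.

The result is `N#CC[C:3]1([SiH3:8])[CH:6]=[CH:4][CH:7]=[CH:9]1`, again a ring of five carbons with two double bonds, now with the saturated position at C3. That carbon holds the cyanomethyl group and the silyl group and has no hydrogen. C9 keeps its hydrogen and is now doubly bonded to C7. The two ends of the shift differ in what they carry: C9 bears a hydrogen, and C3 bears the cyanomethyl group. The reactant has the two groups on neighbouring carbons, and the product has them on one carbon.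

At B3LYP-D3(BJ)/def2-SVP in the gas phase: electronic energies, counted from the minimum at the reactant end of the path; a bond's progress is the share made of its change in Wiberg bond order between the path's two ends. This step's barrier is 15.4 kcal/mol and its reaction energy +3.5 kcal/mol. The saddle point in numbers: Si8-C3 2.17 Å (bond order 0.42) and Si8-C9 2.18 Å (bond order 0.41). On the mean the two forming and breaking bonds have come 52% of their way at the saddle point; the 152 steps of its class computed alike show a median of 51%, eight of ten between 49% and 54%: this step lies inside that span. Of these steps the half with a reaction energy of +1.4 kcal/mol or under has its saddle points at a median of 50%, the other half at 52%: in this class the bonds have come less far at the saddle points of the steps with the lower reaction energies; this step is of the half with the higher reaction energies. Its class beside two others computed alike, in the order of their median reaction energies; each gives that median and the median of how far the bonds have come at the saddle points: 123 steps of the kind a 1,3-dipolar cycloaddition of an azomethine ylide to an alkyne: -67.2 kcal/mol, 21%; 68 steps of the kind a [2+2] cycloaddition of two ketenes to a cyclobutane-1,3-dione: -27.8 kcal/mol, 39%; this step's own class, 152 steps: +1.4 kcal/mol, 51%. On a next step of this step's class allow for 3 points to either side of the class's median: eight of ten or more of its steps lie within that; less far the lower that next step's reaction energy.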